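Two bonds have to be made in `CC(C)C[C:6]([C:3](C)=[O:10])=[C:9]=[O:5].CO[C:8]#[CH:2]>>CO[c:8]1[c:9](=[O:5])[c:6](CC(C)C)[c:3](C)[o:10][cH:2]1`, O10-C2 and C9-C8, and no pair of atoms comes apart entirely. The ketene `C[C:3](=[O:10])[C:6](=[C:9]=[O:5])CC(C)C` carries three groups on C6: an isobutyl group, the ketene carbon C9 with its oxygen O5, and an acetyl group whose carbonyl carbon C3 holds a methyl group and a double bond to O10. The alkyne `[CH:2]#[C:8]OC` offers two carbons joined by a triple bond: C8 bears a methoxy group, and C2 bears the terminal hydrogen. In the ketene, O10, C3, C6 and C9 make a chain of four atoms, and its two ends are the atoms that bond to the alkyne. O10 takes C2 and C9 takes C8, so a ring closes. The drawn product `CO[c:8]1[cH:2][o:10][c:3](C)[c:6](CC(C)C)[c:9]1=[O:5]` has a six-membered ring running C2, C8, C9, C6, C3, O10 and back to C2. The methoxy group stays on C8, now bonded to C9, and C2 keeps its hydrogen and is now bonded to the ring oxygen O10. The methyl group stays on C3, the isobutyl group stays on C6, and O5 stays on C9, outside the ring. With the new bonds in place, the pattern of multiple bonds has to be rewritten. C2-C8 goes from a triple to a double bond. C6-C9 drops to a single bond, O10-C3 drops to a single bond, and C3-C6 rises to a double bond. C9-O5 is drawn as a double bond on both sides of the reaction. O10 ends with two single bonds, one to C3 and one to C2. The ring as drawn thus holds C9 as a carbonyl carbon flanked by the two carbon-carbon double bonds, C3-C6 and C2-C8.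

Each number in a solvent rests on single points at the gas-phase geometries, in electronic energy at B3LYP-D3(BJ)/def2-SVP, and is set against the gas phase; the barrier is counted from the complex of the two partners; up to 0.5 kcal/mol counts as about the same. The calculation gives this step a barrier of 23.1 kcal/mol in the gas phase. For acetonitrile, the conductor-like model raises the barrier by 1.7 kcal/mol; SMD raises it by 1.7 kcal/mol. For toluene, the conductor-like model raises the barrier by 0.9 kcal/mol; SMD raises it by 0.8 kcal/mol. Acetonitrile leaves the barrier 0.8 kcal/mol above where toluene leaves it, both in the conductor-like model. Charges are IAO charges. The labelled atoms are the two alkyne carbons C2 and C8, the acetyl atoms C3 and O10, and C6, C9 and O5 of the ketene unit; at them O10-C2 and C9-C8 form, and C3-C6, O10-C3, C6-C9 and C2-C8 change order, while C9-O5 changes only in its computed order. The labelled atoms bear 0.29 e less charge, whatever its sign, at the transition state than at the reactant end of the path. In every 100 steps computed alike whose labelled atoms bear over 0.10 e less charge, signs aside, at the transition state, acetonitrile in the conductor-like model lowers the barrier in 31, raises it in 34 and leaves it about the same in 35: this step belongs to the 34 with the higher barrier; in SMD acetonitrile raises this step's barrier.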